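`C[C:5]1=[CH:7]C[CH:9]=[CH:3]1.N#C[C:4]#[CH:6]>>C[C:5]1=[CH:3][C@H:9]2C[C@@H:7]1[CH:6]=[C:4]2C#N`

`Cl[C:5]1=[CH:7]C[CH:9]=[CH:3]1.N#C[C:4]#[CH:6]>>N#C[C:4]1=[CH:6][C@@H:7]2C[C@H:9]1[CH:3]=[C:5]2Cl`

One class holds both reactions shown: taken from left to right as drawn, either one is a Diels-Alder reaction with an alkyne as the dienophile.

The single change between the two: the group on C5, a methyl group in the methyl member and a chlorine atom in the chloro member. Left-hand side, for both: a five-membered ring with double bonds at C7-C5 and C3-C9 and an unlabelled methylene carbon joining C7 and C9, plus the alkyne C6-C4, with a cyano group on C4. Right-hand side: one bicyclic molecule, the methylene carbon now a one-carbon bridge between C7 and C9, and C6-C4 a two-carbon bridge between the same atoms.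

Two bonds form, C7-C6 and C9-C4, and none breaks. C7-C5 drops to a single bond, and so does C3-C9. C5-C3 rises to a double bond. C6-C4 drops to a double bond.

Now the group. It stays on C5 on both sides, so it sits directly on an atom whose bonds change, though C5 takes neither new bond. On the right-hand side it sits next to C7, one end of the new C7-C6 bond. C9, the end of the other new bond, is two bonds from C5, through C3.

Structures are not part of the comparison: reactants and products are the gas-phase ones in both media; two reaction energies within 1.0 kcal/mol of each other are too close to call; otherwise the more negative one is named as the lower; a reaction energy is, for both members, the difference between the separate, relaxed molecules of the two sides, left-hand side subtracted from right-hand side; only the medium changes; the reaction energies stay electronic and at B3LYP-D3(BJ)/def2-SVP.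

Taken in the gas phase, the reaction energy is -39.8 kcal/mol in the methyl member's case and -38.5 kcal/mol in the chloro member's; the two differ by 1.3 kcal/mol, with the methyl member the lower.

In a conductor-like polarizable continuum model of acetonitrile, -39.6 kcal/mol is computed as the reaction energy of the methyl member, -38.0 kcal/mol as that of the chloro member: the methyl member is lower in reaction energy by 1.6 kcal/mol.

The difference, the chloro member's reaction energy less the methyl member's, is what a formal exchange would cost or give: the chloro member's reaction forwards together with the methyl member's backwards.

Putting the conductor-like model of acetonitrile in place of the gas phase shifts the methyl member's reaction energy by +0.2 kcal/mol and the chloro member's by +0.5 kcal/mol; the difference between the two changes by 0.3 kcal/mol, from +1.3 kcal/mol to +1.6 kcal/mol.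

The count for this class covers 112 pairs built from 157 reactions: this change of medium shifts a reaction energy by 1.0 kcal/mol and the difference within a pair by 0.4 kcal/mol, median sizes; in eight pairs out of ten the difference changes by at most 0.9 kcal/mol; a lower member can be named in the gas phase in 92 pairs: in the conductor-like model of acetonitrile the same member is lower in 84, the other in none, and the call is too close in 8; this pair was itself counted for the class.

For one more pair from the class, the difference in the gas phase serves as the estimate in the conductor-like model of acetonitrile, to within 0.9 kcal/mol eight times out of ten; the ranking is kept in 84 of 92 ranked pairs; single reaction energies are shifted at least twice as much, 1.0 kcal/mol against 0.4 kcal/mol in the median; agreement between the two settings is counted; the accuracy of the continuum model is a separate matter.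

Carried over unchanged, this pair's difference would be off by 0.3 kcal/mol, within the 0.9 kcal/mol allowed; the methyl member stays the lower member, in the gas phase and in the conductor-like model of acetonitrile.

How often such an estimate holds was counted on some computed cases of the class; for further cases it may hold less often.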